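I start with the drawings. The first reaction is `O=[C:6](C[CH:2](O)[CH:3]=O)[OH:1]>>O=[C:6]1C[CH:2]1O.O=[CH:3][OH:1]`, and the second reaction is `CC(N)(C[CH:11](C)C)[C:5](=O)[CH3:10]>>CC1(N)C[C:11](C)(C)[C:5]1=O.[CH4:10]`.

I take the first reaction now. What goes in is a chain of four carbons. One end is a carboxylic acid group, with C6 as its carbon and O1 as its hydroxyl oxygen. The other end is an aldehyde group, with C3 as its carbon. Between them sit a methylene carbon, attached to C6, and C2, which bears a hydroxyl group and a hydrogen.

Now the changes. I walk round four atoms: C2, C3, O1 and C6. C2-C3 breaks: the aldehyde carbon leaves the chain. C6-O1 breaks: the acid carbon gives up its hydroxyl group. C3-O1 forms: that hydroxyl group lands on the aldehyde carbon. C2-C6 forms: the carbons on either side of the methylene carbon join up. That makes two bonds that form and two that break.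

What is there at the end? C2 and C6 now share a ring with the methylene carbon, three atoms in all. That ring is a cyclopropanone, with its hydroxyl group still on C2. The ketone oxygen on C6 is the old doubly bonded oxygen of the acid group. C3 has kept its doubly bonded oxygen and its hydrogen, and with O1 attached it is now the carbon of formic acid. The acid group and the aldehyde group of the chain are gone, and a ring ketone and formic acid stand in their place. The hydrogen on O1 travels with its oxygen. All the hydrogens keep their partner atoms, and every change runs among carbon and oxygen.

Each barrier is counted from the minimum at the reactant end of the path; all stand at ωB97M-V/def2-TZVP on geometries from B3LYP-D3(BJ)/def2-SVP in the gas phase. Temperature 298.15 K; zero-point and thermal terms from a frequency calculation at B3LYP-D3(BJ)/def2-SVP. The barrier of the first reaction, kind by kind, in kcal/mol: 99.8 (electronic energy), 96.8 (with zero-point energy), 96.6 (enthalpy), 97.9 (free energy, harmonic, 1 atm), 97.4 (free energy, low modes after Grimme, 1 M).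

Next, the second reaction. What goes in is a ketone. C5 is its carbonyl carbon, and C10 is the methyl carbon on one side of it. On the other side of C5 stands a carbon that bears an amino group and a methyl group. A methylene carbon links that carbon to C11, which carries two methyl groups and the hydrogen H11.

Again I walk round four atoms: C11, H11, C10 and C5. C11-H11 breaks: the hydrogen leaves the branched carbon. C10-C5 breaks: the methyl group leaves the ketone carbon. C10-H11 forms: that methyl carbon takes up the hydrogen. C11-C5 forms: the branched carbon takes the open place on the ketone carbon.

I read off the end of the path. C10 with H11 is methane. C5 is still a ketone carbon, now inside a ring of four atoms: C5, C11, the methylene carbon and the carbon with the amino group. C11 now has carbon neighbours alone. The new thing here is the ring itself. A cyclobutanone stands at the end, with the amino group and a methyl group on one ring carbon and the pair of methyl groups on C11.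

For the second reaction, in kcal/mol: 99.3 in electronic energy, 94.4 with zero-point energy, 94.4 as an enthalpy, 95.0 as a free energy (harmonic, 1 atm), 94.7 as a free energy (low modes after Grimme, 1 M). A move of the standard state from 1 atm to 1 M changes neither free-energy barrier: one species goes in and one saddle point comes out in each reaction. Apart from the standard state, the last step moves the first reaction's barrier by -0.5 and the second's by -0.3 kcal/mol: the low modes' treatment after Grimme.

Back to the drawings, now side by side. Both reactions swap partners at a carbonyl carbon, and both end with a ketone held in a carbon ring. Two bonds form and two break in each, and in each the reacting atoms form a ring of four atoms at the transition state. The drawings part company in much else. The ring closed in the first reaction holds three atoms, the ring closed in the second holds four. In the first reaction a hydroxyl group moves from one carbon to another, and in the second reaction a hydrogen does. The first reaction's chain has oxygen as its only atom other than carbon and hydrogen, spread over an acid group, an aldehyde group and a hydroxyl group. The second reaction's chain has oxygen in its ketone and nitrogen in its amino group, and its branches are methyl groups.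

Laid side by side, in the second reaction a hydrogen is among the atoms whose bonds form or break, in the first reaction none is; both start from one molecule and end as more than one; the two are paired because their electronic barriers lie within 5.0 kcal/mol, their heavy atoms within three, they share no molecule and are not of one class. The two barriers, within 1.0 kcal/mol of each other in electronic energy, lie 2.7 kcal/mol apart in free energy (low modes after Grimme, 1 M), the first reaction's the higher. Zero-point energy gives +1.9, the step to enthalpy -0.2, the step to free energy +0.7 and the last step -0.2 kcal/mol to the first reaction's barrier less the second's: in sum +2.2 kcal/mol, from +0.5 kcal/mol in electronic energy to +2.7 kcal/mol in free energy (low modes after Grimme, 1 M); a plus raises the first reaction's barrier against the second's. The largest of the four parts is that of zero-point energy; among pairs of this kind (a hydrogen at the changing bonds in one reaction alone; both from one molecule to more than one) chosen as this one is, computed alike, in which one step leads at all, it is that step in 81 of every 100. With zero-point energy the second reaction's barrier changes by -4.9 and the first reaction's by -3.0 kcal/mol: the lower step is the second reaction's.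

In the second reaction C11-H11 sits at the branched end of the chain, on the carbon that bears the terminal methyl groups.

As drawn, the first reaction starts with six bonds to hydrogen, the second with seventeen. Above 2,500 cm-1 the first reaction has six modes in the reactant and six at the saddle point, the second seventeen and sixteen; in both the first count equals the number of bonds to hydrogen atoms; the second reaction has one such mode fewer at its saddle point and one bond to hydrogen that breaks, C11-H11; the first reaction has none fewer and none that breaks. The modes above 2,500 cm-1 move the first reaction's barrier by +0.5 and the second's by -4.2 kcal/mol: the second reaction's part is the lower; all other modes together move the first's by -3.5 and the second's by -0.7 kcal/mol. In this pair, as in 82 of 100 of its kind, the lower zero-point step is that of the reaction with a hydrogen among the atoms whose bonds form or break; here every pair of the kind is counted, whichever step leads, and only the two zero-point steps are compared. Stretches of bonds to hydrogen make up the modes above 2,500 cm-1; the second reaction's saddle point has one such stretch fewer than the reactant, that of the bond to hydrogen that breaks, and that stretch's zero-point energy comes off the barrier; all other modes together close again 2.8 kcal/mol of the gap of 4.7 kcal/mol that the modes above 2,500 cm-1 put between the two zero-point steps.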